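On seeing the structures the forecaster thought the alkene would be strongly polarized. The step as drawn is `C1CC1[N+:3](=[CH2:5])[O-:4].O=[N+]([O-])/[CH:6]=[CH:9]/C(F)(F)F>>O=[N+]([O-])[C@H:6]1[O:4][N:3](C2CC2)[CH2:5][C@@H:9]1C(F)(F)F`. The step drawn here, read from left to right, is a 1,3-dipolar cycloaddition of a nitrone to an alkene. Partner A is `[CH2:5]=[N+:3]([O-:4])C1CC1`, which bears N3, O4 and C5, and partner B is `O=[N+]([O-])/[CH:6]=[CH:9]/C(F)(F)F`, which bears C6 and C9.

In the drawing, C6 carries the nitro group and C9 carries the trifluoromethyl group, while the cyclopropyl group stays on N3 from start to finish. C5-C9 forms and O4-C6 forms, so the product has a five-membered ring made of N3, O4, C6, C9 and C5.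

The forecaster mistakenly reasoned that the nitro group would make C6 the more electrophilic end of the alkene, whereas that group makes the far carbon, C9, the more electrophilic end. It reasoned that the trifluoromethyl group on C9 would withdraw electrons by induction alone. The forecaster concluded that the bond to what it took for the more electron-poor site would be the more advanced one. It expected O4-C6 to be the shorter forming bond at the transition state and C5-C9 the longer one. The forecaster argued that carbon-carbon bonds would form at longer distances than carbon-oxygen bonds in such additions. The forecaster reasoned that an alkene this electron-poor should lower the barrier to reaction with a nitrone. The forecaster judged that the forming bonds would still be long and the alkene only slightly pyramidalized at that point, so the transition state should be early.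

The calculation follows the endo path, named by the nitro group. The saddle point on this path has a single imaginary frequency of 338i cm-1. The optimised structure there has C5-C9 at 2.08 Å at the transition state. The forecast of 2.30 Å for C5-C9 was 0.22 Å too long. The other new bond has O4-C6 at 2.14 Å. The forecast of 2.05 Å for O4-C6 was 0.09 Å too short, which counts as a hit. The finished ring gives the yardstick, with C5-C9 at 1.55 Å at the product end of the path and O4-C6 at 1.38 Å.

Bond orders are Wiberg bond orders in the IAO basis and charges are IAO charges, at B3LYP-D3(BJ)/def2-SVP. In those terms the two new bonds show a C5-C9 bond order of 0.45 at the transition state and an O4-C6 bond order of 0.31. Among the bonds already present in the reactants, the same structure has a C5-N3 bond order of 1.32, a C9-C6 bond order of 1.42 and an N3-O4 bond order of 1.28. On the question of how far each new bond has come, C5-C9 has covered 45% of the way to its product bond order, and O4-C6 has covered 26% of the way to its product bond order. The forecast that O4-C6 would be the shorter and more advanced forming bond does not hold. On average the two forming bonds stand at 36% of their change in bond order. For the overall look of the structure, the blind forecast that the transition state would be early holds: this is an early transition state. Along the path the bonds change in one stage, and along the path O4-C6 lags behind C5-C9. One more detail sits in the vibration: of the stretching of the two forming bonds in the imaginary mode, C5-C9 makes up 78%.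

Turning to the energies, unless the sentence names something else, read every energy as electronic energy at PBE0-D3(BJ)/def2-TZVP on geometries from B3LYP-D3(BJ)/def2-SVP in the gas phase and every barrier as measured from the separated molecules. Orbitals come in here as well: the gap from the HOMO of partner A to the LUMO of partner B at B3LYP-D3(BJ)/def2-SVP, 2.7 eV, is smaller than the gap from the HOMO of partner B to the LUMO of partner A at B3LYP-D3(BJ)/def2-SVP, 7.9 eV. Across the two molecules, partner A has given up 0.18 e of charge at the transition state, and partner B has taken up 0.18 e of charge at the transition state. Bending each molecule into its saddle-point shape costs energy, and the electronic distortion energy of partner A at B3LYP-D3(BJ)/def2-SVP in the gas phase, 17.3 kcal/mol, is larger than that of partner B, 11.9 kcal/mol. Against that cost stands an electronic interaction energy of -30.2 kcal/mol between the two distorted partners at the transition state at B3LYP-D3(BJ)/def2-SVP in the gas phase. Over the complete step the calculation arrives at a reaction energy that comes to -39.6 kcal/mol between the separate, relaxed molecules of the two sides, in electronic energy at PBE0-D3(BJ)/def2-TZVP//B3LYP-D3(BJ)/def2-SVP in the gas phase. The climb to the saddle point comes out as a barrier that comes to 2.8 kcal/mol above the separated molecules, in electronic energy at PBE0-D3(BJ)/def2-TZVP//B3LYP-D3(BJ)/def2-SVP in the gas phase. The blind forecast of 10.5 kcal/mol for the barrier in electronic energy above the separated molecules at PBE0-D3(BJ)/def2-TZVP//B3LYP-D3(BJ)/def2-SVP in the gas phase was 7.7 kcal/mol too high.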